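As drawn, `[O-:9][N+:5]#[C:2]Br` carries a bromine on C2, which is joined to N5, and N5 bears the formally negative O9. In `C=CC(=O)[CH:8]=[CH2:1]` the reacting vinyl group runs from C8, which holds the ketone carbonyl, to the unsubstituted methylene end C1; a second vinyl group sits on the other side of that carbonyl and takes no part. C2-C8 forms and O9-C1 forms, so a ring closes, and the product `C=CC(=O)[C@H:8]1[CH2:1][O:9][N:5]=[C:2]1Br` is a five-membered heterocycle with the acyl group on C8.

The forecaster reasoned that both partners are electron-poor and that their orbitals would be only moderately suited to each other. It reasoned that putting C2 on the acyl-bearing carbon should be the slightly disfavoured orientation, so the climb should exceed that of a simple alkene. The forecaster thought the dipole reactive enough to keep the climb from being large. For the reaction energy, the forecaster argued that trading pi bonds for two sigma bonds should release much energy, and that the lost conjugation of ketone and vinyl group should offset a part of it.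

A convention comes before any energy: barriers are counted from the separated molecules; unless something else is named they are given in electronic energy, in the gas phase, at ωB97M-V/def2-TZVP//B3LYP-D3(BJ)/def2-SVP. For this saddle point, with the ketone carbonyl s-cis to the reacting double bond and with a ring of five reacting atoms, the calculation gives a barrier in electronic energy above the separated molecules at ωB97M-V/def2-TZVP//B3LYP-D3(BJ)/def2-SVP in the gas phase that comes to 8.4 kcal/mol. The blind forecast of 13.5 kcal/mol for the barrier in electronic energy above the separated molecules at ωB97M-V/def2-TZVP//B3LYP-D3(BJ)/def2-SVP in the gas phase came out 5.1 kcal/mol too high. The product side lies at a reaction energy in electronic energy between the separate, relaxed molecules of the two sides at ωB97M-V/def2-TZVP//B3LYP-D3(BJ)/def2-SVP in the gas phase that comes to -54.5 kcal/mol. On that quantity, the blind forecast of -47.0 kcal/mol for the reaction energy in electronic energy between the separate, relaxed molecules of the two sides at ωB97M-V/def2-TZVP//B3LYP-D3(BJ)/def2-SVP in the gas phase came out 7.5 kcal/mol too high.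

Now the kind of energy. Going from electronic energy to electronic energy with zero-point energy at B3LYP-D3(BJ)/def2-SVP in the gas phase moves the barrier, counted from the separated molecules, by 0.8 kcal/mol, which counts as about the same. For the next kind, going from electronic energy to enthalpy at B3LYP-D3(BJ)/def2-SVP in the gas phase moves the barrier, counted from the separated molecules, by 0.1 kcal/mol, which counts as about the same. The free energy of activation is the difference in free energy between the saddle point and the chosen starting point, thermal and entropic terms included. With them the result is a barrier in free energy (low modes after Grimme, 1 atm) above the separated molecules at ωB97M-V/def2-TZVP//B3LYP-D3(BJ)/def2-SVP in the gas phase that comes to 20.9 kcal/mol. Changing the standard state leads to a barrier in free energy (low modes after Grimme, 1 M) above the separated molecules at ωB97M-V/def2-TZVP//B3LYP-D3(BJ)/def2-SVP in the gas phase that comes to 19.0 kcal/mol.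

There remains the starting point of the count. The two partners form a complex, and the same saddle point then has a barrier in electronic energy above the complex of the two partners at ωB97M-V/def2-TZVP//B3LYP-D3(BJ)/def2-SVP in the gas phase that comes to 12.7 kcal/mol.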